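`C1C[N+:1]([O-:7])=[CH:5]C1.C[C:6](CO)=[CH2:3]>>C[C@:6]1(CO)[C@@H:5]2CCC[N:1]2[O:7][CH2:3]1`

`C1C[N+:1]([O-:7])=[CH:5]C1.C[C:6](C(F)(F)F)=[CH2:3]>>C[C@:6]1(C(F)(F)F)[C@@H:5]2CCC[N:1]2[O:7][CH2:3]1`

Each of the two reactions drawn here, read from left to right, is a 1,3-dipolar cycloaddition of a nitrone to an alkene.

The single change between the two structures is one group on C6 of the alkene: a hydroxymethyl group in the hydroxymethyl member, a trifluoromethyl group in the trifluoromethyl member. The nitrone is the same molecule in both reactions, a five-membered ring of N1, C5 and three methylene carbons. It has a double bond between C5 and N1, a formal positive charge on N1, and a formal negative charge on O7, which is attached to N1. Each alkene has a terminal methylene carbon, C3, doubly bonded to C6, and C6 also bears a methyl group. In both reactions two bonds form, C5-C6 and O7-C3. C5-N1 drops to a single bond, C6-C3 drops to a single bond, and no bond breaks as drawn. The changed group therefore stands directly on a reacting atom, one that gains a bond. Each product is neutral and bicyclic: a new five-membered ring of N1, O7, C3, C6 and C5 shares the bond between N1 and C5 with the original ring. In that new ring, C6 carries the methyl group and the changed group.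

A barrier means, for both members, the height above the separated molecules; both media use one set of geometries, optimised in the gas phase; which barrier is the lower is said only for gaps over 1.0 kcal/mol; all barriers here are electronic energies from one level, B3LYP-D3(BJ)/def2-SVP.

In the gas phase one finds a barrier of 10.5 kcal/mol for the hydroxymethyl member and of 6.2 kcal/mol for the trifluoromethyl member; the trifluoromethyl member's is the lower by 4.3 kcal/mol.

In a conductor-like polarizable continuum model of toluene the barrier is 12.7 kcal/mol for the hydroxymethyl member and 7.9 kcal/mol for the trifluoromethyl member; the gap is 4.8 kcal/mol, and the lower barrier is the trifluoromethyl member's.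

Set against the gas phase, the conductor-like model of toluene moves the hydroxymethyl member's barrier by +2.2 kcal/mol and the trifluoromethyl member's by +1.7 kcal/mol; taken as the trifluoromethyl member's barrier less the hydroxymethyl member's, the gap is -4.3 kcal/mol in the gas phase and -4.8 kcal/mol in the conductor-like model of toluene, a move of 0.5 kcal/mol.

Taking the counted pairs of the class together, 348 pairs of 443 reactions, a gap moves by 0.3 kcal/mol in the median where a barrier moves by 1.7 kcal/mol (sizes alone), and by 0.5 kcal/mol or less in eight pairs of ten; taken over the 252 pairs whose gap is called in the gas phase: the same order in the conductor-like model of toluene in 236, the other order in none, too close to call in 16; this pair is one of those counted.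

If a further pair of this class is in question, the gap in the gas phase stands for the gap in the conductor-like model of toluene, give or take 0.5 kcal/mol in eight cases of ten; against a gap's 0.3 kcal/mol, a barrier's own median move is 1.7 kcal/mol: twice as much or more; how true the continuum model is lies outside these numbers.

This pair's own move of the gap, 0.5 kcal/mol, lies within the 0.5 kcal/mol that covers eight cases of ten; and the order stands: the lower barrier is the trifluoromethyl member's in the gas phase and in the conductor-like model of toluene.

How often such an estimate holds was counted on some computed cases of the class; for further cases it may hold less often.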